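`C[c:3]1c(=O)o[cH:5][cH:4][cH:8]1.FC(F)(F)[C:9]#[CH:7]>>C[C@:3]12C(=O)O[C@H:5]([CH:4]=[CH:8]1)[C:9](C(F)(F)F)=[CH:7]2`

`C[c:3]1c(=O)o[cH:5][cH:4][cH:8]1.CO[C:9]#[CH:7]>>CO[C:9]1=[CH:7][C@@:3]2(C)C(=O)O[C@@H:5]1[CH:4]=[CH:8]2`

The pair shown is made of two reactions of a single class: each time, from left to right as drawn, a Diels-Alder reaction of a 2-pyrone with an alkyne.

The trifluoromethyl member and the methoxy member share one left-hand partner, `C[c:3]1[cH:8][cH:4][cH:5]oc1=O`: a six-membered ring of C3, C8, C4, C5, the ring oxygen and the carbonyl carbon, with a methyl group on C3. Beside it stands an alkyne with the triple bond C7-C9 and a hydrogen on C7. The right-hand side of each reaction is one bicyclic molecule. It has two bonds that the left-hand side lacks, C3-C7 and C5-C9, and its bridgehead atoms are C3 and C5, linked by three two-atom bridges: C8 and C4, C7 and C9, the carbonyl carbon and the ring oxygen. No bond is gone outright. C3-C8 and C4-C5, drawn double in the ring on the left, each drop to a single bond; C8-C4 rises to a double bond; C7-C9 is a double bond on the right. The one group that is changed is the substituent on C9: a trifluoromethyl group in the trifluoromethyl member, a methoxy group, attached through its oxygen, in the methoxy member. On the left-hand side it sits on C9, an atom whose bonds change; on the right-hand side it sits on that same atom, now bonded to C5 and doubly bonded to C7.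

Right-hand side less left-hand side, taken between the separate, relaxed molecules of the two sides: that is either member's reaction energy; lower means further towards the negative; at 1.0 kcal/mol or less apart, two reaction energies are too close to call; gas phase and electronic energy are common to the four reaction energies; structures are not part of the comparison: reactants and products are those optimised at B3LYP-D3(BJ)/def2-SVP for both levels.

The reaction energies at M06-2X/def2-TZVP are -40.4 kcal/mol (the trifluoromethyl member) and -42.9 kcal/mol (the methoxy member), so that the methoxy member lies 2.5 kcal/mol lower.

At ωB97M-V/def2-TZVP, -45.0 kcal/mol is computed as the reaction energy of the trifluoromethyl member, -48.3 kcal/mol as that of the methoxy member: a difference of 3.3 kcal/mol, and the methoxy member lies lower.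

The difference, the methoxy member's reaction energy less the trifluoromethyl member's, is itself a reaction energy: that of a formal exchange, the methoxy member's reaction run forwards and the trifluoromethyl member's run backwards.

Putting ωB97M-V/def2-TZVP in place of M06-2X/def2-TZVP shifts the trifluoromethyl member's reaction energy by -4.6 kcal/mol and the methoxy member's by -5.4 kcal/mol; the difference between the two changes by 0.8 kcal/mol, from -2.5 kcal/mol to -3.3 kcal/mol.

For this class the count runs over 550 pairs, which draw on 320 reactions: a reaction energy shifts by 4.8 kcal/mol in the median, a difference by 0.5 kcal/mol (sizes only); eight in ten differences change by 0.8 kcal/mol at most; 435 pairs can be ranked at M06-2X/def2-TZVP, and at ωB97M-V/def2-TZVP the ranking is unchanged in 402, reversed in none and lost, as too close, in 33; this pair was itself counted for the class.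

For one more pair from the class, estimate the difference at ωB97M-V/def2-TZVP by the one at M06-2X/def2-TZVP; eight times out of ten the two lie within 0.8 kcal/mol; in 402 of the 435 ranked pairs the lower member stays the same; single reaction energies are shifted at least twice as much, 4.8 kcal/mol against 0.5 kcal/mol in the median; agreement between the two settings is counted; the accuracy of either level is a separate matter.

In this pair the difference changes by 0.8 kcal/mol, within the rule's 0.8 kcal/mol; the ranking is the same both times: the methoxy member lies lower at M06-2X/def2-TZVP and at ωB97M-V/def2-TZVP.

How often such an estimate holds was counted on some computed cases of the class; for further cases it may hold less often.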